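What could the forecaster see? It had the drawn structures and the list of bonds that change, and it had no number from the calculation: no energy, no distance, no bond order, no charge. A sceptic has to start from that same position and ask what the drawings settle by themselves. The reaction as drawn is `Fc1c(F)c(F)c([N:4]=[N+:6]=[N-:1])c(F)c1F.N#CC[CH:9]=[CH2:2]>>N#CC[C@H:9]1[N:4](c2c(F)c(F)c(F)c(F)c2F)[N:6]=[N:1][CH2:2]1`. The step drawn here, read from left to right, is a 1,3-dipolar cycloaddition of an azide to an alkene. Partner A is `[N-:1]=[N+:6]=[N:4]c1c(F)c(F)c(F)c(F)c1F`, which bears N1, N4 and N6, and partner B is `[CH2:2]=[CH:9]CC#N`, which bears C2 and C9.

The drawing settles the connections. N4 carries the pentafluorophenyl ring, N1 is the terminal nitrogen of the azide, and N6 stands between them. C2 is the methylene end of the double bond, and C9 is its other end, which carries the cyanomethyl group. The two bonds that form are N4-C9 and N1-C2, and they close a five-membered ring of N4, N6, N1, C2 and C9. N4-N6 drops to a single bond, and C9-C2 drops to a single bond. The drawing leaves three questions open: how high the barrier stands, how long the two new bonds are at the saddle point, and where on the path that point lies.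

The forecaster reasoned that the fluorinated ring would pull electron density out of the azide and would make it the electrophilic partner. It reasoned that the alkene would stay close to a plain terminal olefin and would donate electrons. It reasoned that the strongest donor coefficient should sit on C2 and the strongest acceptor coefficient on N1. The forecaster concluded that N1-C2 should be the shorter of the two forming bonds at the transition state and that N4-C9 should be the longer. The forecaster reasoned that neither partner was strongly activated and that the azide would have to bend appreciably. The forecaster inferred a value for the barrier from these two points. The forecaster argued that an exothermic reaction with forming bonds still long should have a central transition state.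

What has to be known first is the geometry of the saddle point. The optimised structure has an N4-C9 distance of 2.17 Å at the transition state. The forecast of 2.32 Å for N4-C9 was 0.15 Å too long, which counts as a hit. The same structure has an N1-C2 distance of 2.07 Å. The forecast of 2.12 Å for N1-C2 was 0.05 Å too long, which counts as a hit. How do the two distances compare directly? N4-C9 at the transition state, 2.17 Å, is longer than N1-C2, 2.07 Å. And what are they to be measured against? The path ends with an N4-C9 distance of 1.47 Å at the product end of the path and an N1-C2 distance of 1.48 Å.

Distances leave open how far each bond has come, and a second measure has to answer that. Here the bond orders are of Wiberg's kind, in the IAO basis and the charges are IAO charges, at B3LYP-D3(BJ)/def2-SVP. The saddle point has N4-C9 with a bond order of 0.31 at the transition state and N1-C2 with a bond order of 0.41. Among the bonds present in the reactants, the structure carries N4-N6 with a bond order of 1.37, C9-C2 with a bond order of 1.53 and N1-N6 with a bond order of 2.08. What do the new bonds come to as a share of the way? N4-C9 has covered 32% of the way to its product bond order, and N1-C2 has covered 41% of the way to its product bond order. Across the pair, the two forming bonds have made 36% of their change in bond order on average. How many stages does the path have? The path has a single stage. Where on that path does the saddle point lie? The blind forecast that the transition state would be central does not hold: this is an early transition state. Has charge moved between the partners by this point? Partner A has taken up 0.09 e of charge at the transition state, and partner B has given up 0.09 e of charge at the transition state.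

Energies come next, and unless something else is named, barriers are counted from the separated molecules and given in electronic energy with zero-point energy, in the gas phase, at PBE0-D3(BJ)/def2-TZVP//B3LYP-D3(BJ)/def2-SVP. What does the whole step release or cost? The calculation has a -26.6 kcal/mol reaction energy in electronic energy with zero-point energy between the separate, relaxed molecules of the two sides at PBE0-D3(BJ)/def2-TZVP//B3LYP-D3(BJ)/def2-SVP in the gas phase. What does the saddle-point shape cost each molecule? Reaching it takes 22.3 kcal/mol of electronic energy to distort partner A into its transition-state shape at B3LYP-D3(BJ)/def2-SVP in the gas phase. The other molecule takes 8.6 kcal/mol of electronic energy to distort partner B into its transition-state shape at B3LYP-D3(BJ)/def2-SVP in the gas phase. What comes back once the distorted molecules meet? The computed pair has an electronic interaction energy of -20.5 kcal/mol between the two distorted partners at the transition state at B3LYP-D3(BJ)/def2-SVP in the gas phase. The 22.3 kcal/mol of electronic energy to distort partner A, the 8.6 kcal/mol of electronic energy to distort partner B and the electronic interaction energy of -20.5 kcal/mol between them add up to the barrier of 10.4 kcal/mol in electronic energy above the separated molecules at B3LYP-D3(BJ)/def2-SVP in the gas phase. How high is the barrier on the stated terms? The calculation arrives at a 15.2 kcal/mol barrier in electronic energy with zero-point energy above the separated molecules at PBE0-D3(BJ)/def2-TZVP//B3LYP-D3(BJ)/def2-SVP in the gas phase. The blind forecast of 19.0 kcal/mol for the barrier in electronic energy with zero-point energy above the separated molecules at PBE0-D3(BJ)/def2-TZVP//B3LYP-D3(BJ)/def2-SVP in the gas phase was 3.8 kcal/mol too high.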